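`C/[N+:5]([O-:6])=[CH:7]/C1CC1.CS[C:9]#[C:8]C`

Notes to self on this step, starting from the drawing. C7 carries a cyclopropyl group and a hydrogen and is double-bonded to N5. N5 carries a methyl group and O6, with the formal plus on N5 and the formal minus on O6. On the other partner, C9 of the triple bond carries a methylthio group and C8 carries a methyl group.

The reaction as drawn: `C/[N+:5]([O-:6])=[CH:7]/C1CC1.CS[C:9]#[C:8]C>>CS[C:9]1=[C:8](C)[O:6][N:5](C)[C@H:7]1C1CC1`.

The step drawn here, read from left to right, is a 1,3-dipolar cycloaddition of a nitrone to an alkyne.

Two bonds form, C7-C9 and O6-C8. C7-N5 drops to a single bond, and C9-C8 ends as a double bond. The product is a five-membered ring with O6 and N5 side by side.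

The forecaster reasoned that the linear alkyne had to bend both its substituents away at the transition state, and that this would cost some energy. It thought an alkyne a somewhat less reactive partner than an alkene. The forecaster judged the barrier from these costs. For the overall energy, the forecaster reasoned that a triple bond and the carbon-nitrogen double bond were traded for two new sigma bonds plus a retained ring double bond. It expected the sulfur to conjugate into that ring double bond. The forecaster concluded that the reaction energy would be strongly negative.

Now the height of the climb. For what follows, unless the sentence names something else, read every energy as electronic energy at ωB97M-V/def2-TZVP on geometries from B3LYP-D3(BJ)/def2-SVP in the gas phase and every barrier as measured from the separated molecules. The calculation gives a barrier of 11.0 kcal/mol in electronic energy above the separated molecules at ωB97M-V/def2-TZVP//B3LYP-D3(BJ)/def2-SVP in the gas phase. The blind forecast of 18.0 kcal/mol for the barrier in electronic energy above the separated molecules at ωB97M-V/def2-TZVP//B3LYP-D3(BJ)/def2-SVP in the gas phase proved 7.0 kcal/mol too high.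

A second count of the same climb comes out as a barrier of 18.7 kcal/mol in electronic energy above the complex of the two partners at ωB97M-V/def2-TZVP//B3LYP-D3(BJ)/def2-SVP in the gas phase. Counted from the complex of the two partners the barrier in electronic energy at B3LYP-D3(BJ)/def2-SVP in the gas phase is 10.1 kcal/mol higher than counted from the separated molecules. The depth of the complex is no sharp number here: in a double-zeta basis close partners borrow each other's basis functions, and that lowers both the complex and the transition state by a few kcal/mol against the separated molecules.

Next question: what happens when the structures stay fixed and the method changes? One set of structures, the saddle point and the minima on both sides as optimised at B3LYP-D3(BJ)/def2-SVP, gives a barrier in electronic energy above the separated molecules in the gas phase of 6.4 kcal/mol at B3LYP-D3(BJ)/def2-SVP, 15.8 kcal/mol at B3LYP/6-31G(d), 6.1 kcal/mol at B3LYP-D3(BJ)/6-31G(d), 10.1 kcal/mol at PBE0-D3(BJ)/def2-TZVP and 11.0 kcal/mol at ωB97M-V/def2-TZVP. Three shifts are worth keeping, each counted against the method of the geometries. First, from B3LYP-D3(BJ)/def2-SVP to B3LYP/6-31G(d)//B3LYP-D3(BJ)/def2-SVP the barrier, counted from the separated molecules, rises by 9.4 kcal/mol; both barriers are in electronic energy in the gas phase. Second, from B3LYP-D3(BJ)/def2-SVP to B3LYP-D3(BJ)/6-31G(d)//B3LYP-D3(BJ)/def2-SVP the barrier, counted from the separated molecules, moves by 0.3 kcal/mol: the two values count as about the same; both barriers are in electronic energy in the gas phase. Third, from B3LYP-D3(BJ)/def2-SVP to PBE0-D3(BJ)/def2-TZVP//B3LYP-D3(BJ)/def2-SVP the barrier, counted from the separated molecules, rises by 3.7 kcal/mol; both barriers are in electronic energy in the gas phase.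

The continuum solvents come last, two models for each solvent. Going from the gas phase to a conductor-like polarizable continuum model of acetonitrile at B3LYP-D3(BJ)/def2-SVP, in electronic energy, raises the barrier, counted from the separated molecules, by 4.7 kcal/mol. Likewise, going from the gas phase to the SMD (solvation model based on density) continuum model of acetonitrile at B3LYP-D3(BJ)/def2-SVP, in electronic energy, raises the barrier, counted from the separated molecules, by 4.3 kcal/mol. For the other solvent, going from the gas phase to a conductor-like polarizable continuum model of toluene at B3LYP-D3(BJ)/def2-SVP, in electronic energy, raises the barrier, counted from the separated molecules, by 2.5 kcal/mol. The second model of it has going from the gas phase to the SMD (solvation model based on density) continuum model of toluene at B3LYP-D3(BJ)/def2-SVP, in electronic energy, raises the barrier, counted from the separated molecules, by 2.8 kcal/mol.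

That leaves where the step leads. The path ends with a reaction energy of -43.6 kcal/mol in electronic energy between the minima at the two ends of the path at ωB97M-V/def2-TZVP//B3LYP-D3(BJ)/def2-SVP in the gas phase. The optimisation itself has a reaction energy of -39.8 kcal/mol in electronic energy between the minima at the two ends of the path at B3LYP-D3(BJ)/def2-SVP in the gas phase. The relaxed molecules show a reaction energy of -52.2 kcal/mol in electronic energy between the separate, relaxed molecules of the two sides at ωB97M-V/def2-TZVP//B3LYP-D3(BJ)/def2-SVP in the gas phase. The blind forecast of -40.0 kcal/mol for the reaction energy in electronic energy between the separate, relaxed molecules of the two sides at ωB97M-V/def2-TZVP//B3LYP-D3(BJ)/def2-SVP in the gas phase proved 12.2 kcal/mol too high.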